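In `C=[C:6](C)[NH:9]N.N[CH:5]=[O:1]>>C=[C:6](C)[O:1][C@H:5](N)[NH:9]N` the bonds to be made are N9-C5 and C6-O1, and the bond to be broken is N9-C6. Its class: steps of two public data sets, computed anew, in which bonds between the same elements form, break and change their order in the same pattern. One reactant, `C=[C:6](C)[NH:9]N`, is a hydrazine with an isopropenyl group on one nitrogen. That nitrogen is N9: it bears one hydrogen, a terminal amino group and the bond to C6. C6 is the inner alkene carbon, with a methyl group and a double bond to a methylene end. The other reactant, `N[CH:5]=[O:1]`, is formamide: C5 bears one hydrogen and an amino group and is double-bonded to O1, which has no further substituent. N9 and C6, neighbours in the hydrazine, are the atoms that part. C5 and O1, neighbours in formamide, remain bonded to each other, and C5-O1 drops to a single bond. Each of the four reacting atoms thus changes its bonding: N9 exchanges C6 for C5 as its carbon partner, and C6 exchanges N9 for O1. At the saddle point these reacting atoms form a ring of four atoms, running from N9 to C5, from C5 to O1, from O1 to C6 and from C6 back to N9. No hydrogen changes place, and the nitrogen-nitrogen bond, the methyl group, the methylene double bond and the amino group on C5 are untouched. In the product, `C=[C:6](C)[O:1][C@H:5](N)[NH:9]N`, the isopropenyl group stands on O1, which links C6 to C5; C5, a stereocentre as drawn, bears hydrogen, the amino group, O1 and N9. Barriers from the separated molecules, in electronic energy, in the gas phase, on geometries optimised at B3LYP-D3(BJ)/def2-SVP. Between M06-2X/def2-TZVP and ωB97M-V/def2-TZVP this step's barrier moves by -1.7 kcal/mol: from 57.6 kcal/mol to 55.9 kcal/mol. Of its class 121 steps are computed alike: for them that move has a median of -1.0 kcal/mol, and eight of ten lie between -2.4 kcal/mol and -0.1 kcal/mol: this step lies inside that span. What to allow for on a next step of this class computed alike: 1.4 kcal/mol around the barrier at M06-2X/def2-TZVP with the class's median added, as in eight of ten or more of these steps. For this step too the sum came within the allowance: 56.6 kcal/mol, 0.7 kcal/mol from its barrier at ωB97M-V/def2-TZVP; taken as it is, the barrier at M06-2X/def2-TZVP misses that at ωB97M-V/def2-TZVP by 1.7 kcal/mol; this step is itself among the 121 steps counted.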